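I start with the structure, `[H]/N=[CH:7]/[NH:4]O`. C7 is the central carbon. It carries H7, a double bond to an imine nitrogen that has a hydrogen of its own, and a single bond to N4. N4 carries H4 and a hydroxyl group. The two hydrogens that matter sit on neighbouring atoms.

Now the products, `[H][H]` and `N=[C:7]=[N:4]O`. I read the changes off one by one. C7-H7 breaks. N4-H4 breaks. H4-H7 forms, and that is the hydrogen molecule. N4-C7 rises to a double bond, which leaves C7 with a double bond on each side. The hydroxyl group stays on N4. The imine nitrogen keeps its hydrogen.

What shape does the saddle point take? The reacting atoms H7, C7, N4 and H4 form a ring of four atoms there. I commit to that picture and move on.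

The saddle point and the minima on both sides of it were optimised at B3LYP-D3(BJ)/def2-SVP. Every other level is a single point on those geometries. Two questions are open. What does the dispersion term do to the barrier? What does the other level do to it?

I need a convention before any energy: unless something else is named, an energy here is an electronic energy at B3LYP-D3(BJ)/def2-SVP in the gas phase, and a barrier is counted from the minimum at the reactant end of the path.

The dispersion term comes up now. In the calculation, at B3LYP-D3(BJ)/def2-SVP, in electronic energy, the D3(BJ) dispersion term moves the barrier, counted from the minimum at the reactant end of the path, by 0.4 kcal/mol, which counts as about the same.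

Next, the other level. Set against B3LYP-D3(BJ)/def2-SVP, M06-2X/def2-TZVP//B3LYP-D3(BJ)/def2-SVP raises the barrier, counted from the minimum at the reactant end of the path, by 6.0 kcal/mol, both in electronic energy in the gas phase.

How high is the barrier itself at each level? I take the levels in the same order. For the geometry's own level I write down a barrier in electronic energy above the minimum at the reactant end of the path at B3LYP-D3(BJ)/def2-SVP in the gas phase that comes to 86.9 kcal/mol. Leaving the dispersion term out, the single points yield a barrier in electronic energy above the minimum at the reactant end of the path at B3LYP/def2-SVP//B3LYP-D3(BJ)/def2-SVP in the gas phase that comes to 87.3 kcal/mol. The last level has a barrier in electronic energy above the minimum at the reactant end of the path at M06-2X/def2-TZVP//B3LYP-D3(BJ)/def2-SVP in the gas phase that comes to 92.9 kcal/mol.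

What separates the two ends of the path? The computed answer for the geometry's own level is a 42.4 kcal/mol reaction energy in electronic energy between the minima at the two ends of the path at B3LYP-D3(BJ)/def2-SVP in the gas phase. Next I note a 41.7 kcal/mol reaction energy in electronic energy between the minima at the two ends of the path at B3LYP/def2-SVP//B3LYP-D3(BJ)/def2-SVP in the gas phase. The list closes with a 42.8 kcal/mol reaction energy in electronic energy between the minima at the two ends of the path at M06-2X/def2-TZVP//B3LYP-D3(BJ)/def2-SVP in the gas phase.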